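Student: What do these two ketenes build when they join, bond by bond?

Tutor: Begin with the groups at the reacting atoms, as drawn in `CC(C)(C)[CH:9]=[C:7]=O.FC(F)(F)C=[C:4]=[O:1]>>CC(C)(C)[C@H:9]1[C:7](=O)[O:1]/[C:4]1=C/C(F)(F)F`. In `CC(C)(C)[CH:9]=[C:7]=O` a tert-butyl group and one hydrogen sit on C9, and C9 is double-bonded to C7, which also carries a doubly bonded oxygen. In `FC(F)(F)C=[C:4]=[O:1]` C4 is double-bonded to O1, and on its other side to a carbon that holds one hydrogen and a trifluoromethyl group. The product side is a single molecule, `CC(C)(C)[C@H:9]1[C:7](=O)[O:1]/[C:4]1=C/C(F)(F)F`.

The step drawn here, read from left to right, is a [2+2] cycloaddition of two ketenes to a 4-alkylidene beta-lactone (the diketene type).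

Two new bonds appear on the product side. C9-C4 forms, linking the carbon that holds the tert-butyl group to the central carbon of the other ketene. C7-O1 forms, linking the central carbon of the tert-butyl ketene to the oxygen of the trifluoromethyl ketene. C9-C7 drops to a single bond, and C4-O1 drops to a single bond. The new ring has four members: C9, C7, O1 and C4. In the product, C7 is a carbonyl carbon, and C4 bears an exocyclic double bond to the carbon with the trifluoromethyl group. C9 is now a ring carbon with the tert-butyl group and one hydrogen, drawn as a stereocentre.

The energies are electronic, in the gas phase; reaction energies are differences between the separate, relaxed molecules of the two sides; one set of geometries, optimised at B3LYP-D3(BJ)/def2-SVP, serves both levels. This step's reaction energy is -30.1 kcal/mol at M06-2X/def2-TZVP and -31.8 kcal/mol at ωB97M-V/def2-TZVP; the shift is -1.7 kcal/mol. In this class, with 134 steps counted, the shift has a median of -1.9 kcal/mol, eight of ten from -2.5 kcal/mol to -1.3 kcal/mol; not among those counted, this step lies inside that span. For a further step in this class, the class's rule gives its reaction energy at ωB97M-V/def2-TZVP as the one at M06-2X/def2-TZVP less 1.9 kcal/mol, allowing 0.6 kcal/mol, that span's farthest reach from its median; what the margin covers is the shift's spread among the counted steps, not the error of either level. Worked on this step, -30.1 kcal/mol less 1.9 kcal/mol makes -32.0 kcal/mol, where ωB97M-V/def2-TZVP gives -31.8 kcal/mol; the difference, 0.2 kcal/mol, is inside the margin.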